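At the reactant end of the path, before any bond has started to change, two separate molecules are present, and the whole change is drawn as `C[c:5]1[n:3][cH:2][cH:10][n:7][n:11]1.C[C:1](C)=[CH2:8]>>C[C@:5]12[N:3]=[CH:2][C@H:10]([N:7]=[N:11]1)[C:1](C)(C)[CH2:8]2`. As drawn, from left to right, this step is a Diels-Alder reaction of an azine with an alkene.

The azine is `C[c:5]1[n:3][cH:2][cH:10][n:7][n:11]1`, a six-membered ring of three nitrogen and three carbon atoms. Going round it from C5, the ring runs through N3, C2, C10, N7 and N11 and back to C5. Nitrogen atoms flank C5 on both sides, and C5 is the one ring atom that carries a group other than hydrogen, a methyl group. C2 and C10 each carry one hydrogen, and C10 has C2 on one side and N7 on the other. N7 and N11 are directly bonded neighbours. The alkene is `[CH2:8]=[C:1](C)C`: its double bond C8-C1 joins a methylene end, C8, with two hydrogens, to C1, which carries two methyl groups and no hydrogen.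

Two bonds form. C5-C8 joins the methyl-bearing ring carbon to the methylene end, and C10-C1 joins the ring carbon with its hydrogen to the carbon with the two methyl groups. Two ring atoms separate C5 from C10 along either way round the ring, and the two alkene carbons bridge the ring between these positions. No bond breaks outright: every ring atom keeps both of its ring neighbours, and the other bonds involved change only in order. C8-C1 drops to a single bond. In the ring, C5-N3 drops to a single bond, as do C5-N11, N7-C10 and C2-C10. N3-C2 rises to a double bond, and so does N11-N7.

The product is `C[C:1]1(C)[CH2:8][C@@:5]2(C)[N:3]=[CH:2][C@@H:10]1[N:7]=[N:11]2`, a bicyclic skeleton with C5 and C10 as its bridgeheads, joined by three bridges of two atoms each: N3 and C2, doubly bonded; N11 and N7, doubly bonded; C8 and C1, singly bonded. C5 now carries its methyl group and is bonded to N3, N11 and C8. C10 keeps its hydrogen and is bonded to C2, N7 and C1. C1 keeps its two methyl groups, and C8 keeps its two hydrogens.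

Energies are electronic, at B3LYP-D3(BJ)/def2-SVP in the gas phase, counted from the complex of the two partners; how far a bond has come means the share made of its change in Wiberg bond order between the path's two ends. This step's barrier is 24.7 kcal/mol and its reaction energy -5.4 kcal/mol. At the saddle point C5-C8 measures 2.07 Å (bond order 0.44) and C10-C1 measures 2.20 Å (bond order 0.36). At the saddle point the two forming bonds have come 43% of their way on the mean; its class, 210 steps computed alike, has a median of 42%, with eight of ten from 39% to 44%: this step lies at the upper edge of that span, within a point of its end. Up to a reaction energy of -7.0 kcal/mol, their median, these steps make up the more downhill half, with saddle points at a median of 41%; the other half at 43%: in this class the bonds have come less far at the saddle points of the more downhill steps; this step is of the less downhill half. Three classes computed alike, in the order of their median reaction energies, each with that median and with the median of how far the bonds have come at its saddle points: 158 steps of the kind a 1,3-dipolar cycloaddition of an azimine to an alkyne: -51.5 kcal/mol, 30%; 32 steps of the kind a cycloreversion of a primary ozonide to a carbonyl oxide and a carbonyl compound: -10.1 kcal/mol, 54%; this step's own class, 210 steps: -7.0 kcal/mol, 42%. A next step of this step's class has 3 points to allow for around the class's median: eight of ten or more of its steps keep within that; less far the more downhill that next step is. With the geometries unchanged, a better level, ωB97M-V/def2-TZVP, gives this step a reaction energy of -11.9 kcal/mol. At ωB97M-V/def2-TZVP the median reaction energy for this step's class would be about -13 kcal/mol in place of -7.0 kcal/mol. At ωB97M-V/def2-TZVP the median reaction energy for the cycloreversion of a primary ozonide to a carbonyl oxide and a carbonyl compound would be about -4 kcal/mol in place of -10.1 kcal/mol.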